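Two bonds have to be made and two broken in the reaction `C=C[C:2](C)=[CH2:6].C[CH:4]([OH:1])[NH2:8]>>[H]/[N:8]=[CH:4]/C.C=C[C:2](C)([OH:1])[CH3:6]`: H8-C6 and O1-C2 form, N8-H8 and C4-O1 break. In the same step C4-N8 rises to a double bond and C2-C6 drops to a single bond. The drawn structures show how these changes belong to one another. In `C[CH:4]([OH:1])[NH2:8]` the carbon C4 bears a methyl group, the hydroxyl oxygen O1 and the nitrogen N8, and N8 in turn carries H8. In `C=C[C:2](C)=[CH2:6]` the double bond C2-C6 joins a methylene end, C6, to a carbon, C2, that bears a methyl group and a vinyl group. On the right of the arrow O1 stands on C2 and the former H8 on C6, so one molecule hands over two atoms, O1 and H8, and the other takes them up across C2-C6. What stays behind is `[H]/[N:8]=[CH:4]/C`, in which C4 and N8 share a double bond and N8 keeps one hydrogen. The molecule that takes up the two atoms becomes `C=C[C:2](C)([CH3:6])[OH:1]`, in which C6 is a methyl group and C2 carries O1, C6, a methyl group and the vinyl group. That vinyl group appears unchanged on both sides of the arrow. In the calculation, the reacting atoms form a ring of six atoms at the transition state, running through O1, C2, C6, H8, N8 and C4.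

Several questions stay open. Is there an intermediate between the two ends of the path? Where does the transition state lie? How high is the barrier? And do the bonds change together or one after the other?

In what follows, energies are given in electronic energy at B3LYP-D3(BJ)/def2-SVP in the gas phase, unless something else is named, and a barrier is counted from the complex of the two partners; bond orders are Wiberg bond orders in the IAO basis.

On the first question, the path runs in one stage. On position, the transition state lies at 41% of the stretch of the path in which the bonds change, and judged by how far the bond changes have come, the transition state is central. The two bonds that break can be set side by side: C4-O1 is further along than N8-H8 at the transition state. What height belongs to this arrangement of six reacting atoms? The calculation finds a barrier of 62.5 kcal/mol in electronic energy above the complex of the two partners at B3LYP-D3(BJ)/def2-SVP in the gas phase. Beside it stands a barrier of 68.7 kcal/mol in electronic energy above the complex of the two partners at ωB97M-V/def2-TZVP//B3LYP-D3(BJ)/def2-SVP in the gas phase.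

Inside the stretch in which the bonds change, the atoms to watch are H8, passing from N8 to C6, and O1, passing from C4 to C2. 49% into the stretch of the path in which the bonds change, the electronic energy at B3LYP-D3(BJ)/def2-SVP in the gas phase stands at 54.7 kcal/mol above the complex of the two partners; H8-C6 is 1.15 Å long (bond order 0.71), O1-C2 is 1.91 Å long (0.62), N8-H8 is 1.55 Å long (0.19), C4-O1 is 2.06 Å long (0.20).

Which of the changing bonds keep pace with one another? Along the path N8-H8 and H8-C6 change together. For the two bonds at O1, C4-O1 is half changed at 35% of the stretch of the path in which the bonds change, and O1-C2 is half changed at 43% of that stretch.

The next place to look is the limit of that stretch, at the two new bonds and the two old ones. There, 100% into the stretch of the path in which the bonds change, the electronic energy at B3LYP-D3(BJ)/def2-SVP in the gas phase stands at 16.1 kcal/mol above the complex of the two partners; H8-C6 is 1.09 Å long (bond order 0.90), O1-C2 is 1.45 Å long (0.92), N8-H8 is 1.94 Å long (0.05), C4-O1 is 2.42 Å long (0.04). At 100% of that stretch the path is not yet at its end: the energy there lies 21.4 kcal/mol above the minimum at the product end of the path. The step as a whole has a -5.3 kcal/mol reaction energy in electronic energy between the minima at the two ends of the path at B3LYP-D3(BJ)/def2-SVP in the gas phase.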